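Two bonds have to be made in `[N-:8]=[N+:3]=[O:7].COc1ccc(C[C:4]#[CH:6])cc1>>COc1ccc(C[c:4]2[n:8][n:3][o:7][cH:6]2)cc1`: O7-C6 and N8-C4. As drawn, from left to right, this step is a 1,3-dipolar cycloaddition of nitrous oxide to an alkyne. Nothing is drawn as broken, since every pair of atoms joined on the left stays joined on the right. The nitrous oxide `[N-:8]=[N+:3]=[O:7]` is a chain of three atoms: N3 stands in the middle with a formal positive charge, N8 stands at one end with a formal negative charge, and O7 stands at the other end. The alkyne `[CH:6]#[C:4]Cc1ccc(OC)cc1` has its triple bond between C6 and C4. C6 is the terminal carbon and bears the one hydrogen; C4 bears a methylene group, and that methylene group links the alkyne to a benzene ring with a methoxy group in the para position. In the product `COc1ccc(C[c:4]2[cH:6][o:7][n:3][n:8]2)cc1`, O7 is bonded to C6 and N8 is bonded to C4, so a ring closes. That ring has five atoms, running C4, N8, N3, O7, C6, with the methylene group still on C4 and the hydrogen still on C6. C6-C4, drawn as a triple bond on the left, is a ring bond on the right, and the formal charges on N3 and N8 are gone from the drawing of the product. What the drawing leaves open is the energy profile between these two ends, and that takes a calculation.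

For all that comes next, energies are given in electronic energy at B3LYP-D3(BJ)/def2-SVP in the gas phase, unless something else is named, and a barrier is counted from the complex of the two partners. The bond orders are of Wiberg's kind, in the IAO basis and the charges are IAO charges. Along the path the bonds change in one stage. Where does the transition state lie? The transition state lies at 33% of the stretch of the path in which the bonds change. How far have the bond changes come there? Judged by how far the bond changes have come at the transition state, 27% on average (under 40% early, over 60% late), the transition state is early; the per cent of the stretch says where it lies on the way, which is another measure. And how high does the transition state stand? The calculation gives a barrier of 27.4 kcal/mol in electronic energy above the complex of the two partners at B3LYP-D3(BJ)/def2-SVP in the gas phase. Beside it stands a barrier of 31.6 kcal/mol in electronic energy above the complex of the two partners at ωB97M-V/def2-TZVP//B3LYP-D3(BJ)/def2-SVP in the gas phase.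

O7 and C6 on one side and N8 and C4 on the other are the atoms to watch next. 48% into the stretch of the path in which the bonds change, the electronic energy at B3LYP-D3(BJ)/def2-SVP in the gas phase stands at 23.3 kcal/mol above the complex of the two partners; O7-C6 is 1.98 Å long (bond order 0.48), N8-C4 is 1.88 Å long (0.59). The same two atom pairs, O7 with C6 and N8 with C4, are the ones to read again. 95% into that stretch the energy stands at -32.4 kcal/mol; O7-C6 is 1.46 Å long (bond order 1.05), N8-C4 is 1.43 Å long (1.15). The point at 95% of that stretch is not the path's end: its energy stands 8.5 kcal/mol above the minimum at the product end of the path. The calculation arrives at a reaction energy in electronic energy between the minima at the two ends of the path at B3LYP-D3(BJ)/def2-SVP in the gas phase that comes to -40.9 kcal/mol.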